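As drawn, the two reactions differ at a single position, and that position is a reacting atom. In `[CH:7]#[N+:4][CH2-:5].C[C:8](C)=[CH:6]OC(F)(F)F>>C[C:8]1(C)[CH2:5][N:4]=[CH:7][C@H:6]1OC(F)(F)F` the alkene carbon C6 carries a trifluoromethoxy group, attached through oxygen, while its partner across the double bond, C8, carries two methyl groups. The second member keeps the same reagent `[CH:7]#[N+:4][CH2-:5]` and the same two methyl groups on C8, and its alkene `C[C:8](C)=[CH:6]C(F)(F)F` has a trifluoromethyl group on C6, attached through carbon. In both members two bonds form, C7-C6 and C5-C8, and C6 is an end of one of them. The drawn product `CC1(C)CN=C[C@H]1OC(F)(F)F` has a five-membered ring.

From these structures the forecaster reasoned that the shared reagent would act as an electron-rich dipole, giving density to the empty orbital of the alkene. It reasoned that an electron-poor alkene should then have a lower barrier. The forecaster expected a trifluoromethyl group on C6 to pull density out of the double bond and to lower that empty orbital. The forecaster thought the oxygen lone pairs of the trifluoromethoxy group would still feed the double bond despite the fluorines. That mismatch with the dipole should raise the barrier of this member. The forecaster expected the trifluoromethyl member to have the lower barrier, and it guessed a figure for the gap between the two.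

Unless the sentence names something else, read every energy as electronic energy at ωB97M-V/def2-TZVP on geometries from B3LYP-D3(BJ)/def2-SVP in the gas phase and every barrier as measured from the separated molecules. The blind forecast that the trifluoromethyl member would have the lower barrier holds: the barrier in electronic energy above the separated molecules at ωB97M-V/def2-TZVP//B3LYP-D3(BJ)/def2-SVP in the gas phase for the trifluoromethyl member, 7.8 kcal/mol, is lower than that for the trifluoromethoxy member, 11.9 kcal/mol. For the size of the difference, the blind forecast of 2.5 kcal/mol for the gap by which the trifluoromethyl member would lie below the other, both barriers taken in electronic energy above the separated molecules at ωB97M-V/def2-TZVP//B3LYP-D3(BJ)/def2-SVP in the gas phase, came out 1.6 kcal/mol too small, which counts as a hit. In the calculation, the barrier in electronic energy above the separated molecules at ωB97M-V/def2-TZVP//B3LYP-D3(BJ)/def2-SVP in the gas phase of the trifluoromethoxy member lies 4.1 kcal/mol above that of the trifluoromethyl member.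

By bond order is meant the Wiberg bond order in the IAO basis, at B3LYP-D3(BJ)/def2-SVP. The varied group sits on C6, and the bond to inspect next is the one formed at that carbon, C7-C6. C7-C6 at the transition state of the trifluoromethoxy member, 2.36 Å, is shorter than that bond at the transition state of the trifluoromethyl member, 2.42 Å. Within the trifluoromethoxy member, C7-C6 at the transition state of the trifluoromethoxy member, 2.36 Å, is shorter than C5-C8, 2.45 Å. The trifluoromethyl member has its own pair of distances: C7-C6 at the transition state of the trifluoromethyl member, 2.42 Å, is shorter than C5-C8, 2.46 Å. Turning to progress in each member, C7-C6 and C5-C8 are about equally far along at the transition state of the trifluoromethoxy member, and C5-C8 and C7-C6 are about equally far along at the transition state of the trifluoromethyl member. The two members are about the same in the C5-C8 distance, the share of its change in bond order that C7-C6 has made and the share of its change in bond order that C5-C8 has made, all at the transition state. As for the place of the saddle point on the path, the transition state is early in both members. At the end of the step, the reaction energy in electronic energy between the separate, relaxed molecules of the two sides at ωB97M-V/def2-TZVP//B3LYP-D3(BJ)/def2-SVP in the gas phase for the trifluoromethyl member, -74.9 kcal/mol, is lower than that for the trifluoromethoxy member, -73.6 kcal/mol. A final look goes to the barriers at the geometry's own level, where the barrier in electronic energy above the separated molecules at B3LYP-D3(BJ)/def2-SVP in the gas phase for the trifluoromethyl member, 4.3 kcal/mol, is lower than that for the trifluoromethoxy member, 9.4 kcal/mol.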